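`CO[C@@H:3]1[C:5](=O)[CH:4]=[C:1]1c1ccc(C(F)(F)F)cc1`

The methoxy group sits on C3, which also bears one hydrogen and is the single stereocentre of the reactant, `CO[C@@H:3]1[C:5](=O)[CH:4]=[C:1]1c1ccc(C(F)(F)F)cc1`. The para-trifluoromethylphenyl group sits on C1, the ring neighbour of C3. C4 bears one hydrogen, and C5 bears the carbonyl oxygen and no other substituent. The reactant is a four-membered carbocycle that contains a ketone and a ring double bond. Around that ring the sequence runs C3, C5, C4, C1 and back to C3: the carbonyl carbon C5 is bonded to C3 and C4, and the ring double bond joins C4 and C1.

The reaction opens the ring at one place: C5-C3 breaks. In the same step, C5-C4 rises to a double bond, C1-C3 rises to a double bond, and C4-C1 drops to a single bond. No atom enters or leaves, and the product, `CO/[CH:3]=[C:1](\c1ccc(C(F)(F)F)cc1)[CH:4]=[C:5]=O`, is an isomer of the reactant. It is an open chain of four carbons, C3, C1, C4 and C5, and the benzene ring is the one ring that remains. Each group stays on its own atom. The methoxy group and its neighbouring hydrogen remain on C3, now an alkene carbon at one end of the chain. The aryl group remains on C1, now an alkene carbon in the interior of the chain. C4 keeps its hydrogen, and C5 keeps its oxygen as the terminal carbon of a ketene group. As drawn, the methoxy and aryl groups stand on the same side of the double bond between C3 and C1, and the ketene-bearing branch at C4 stands on the opposite side from the methoxy group. The stereocentre at C3 is absent from the product, whose stereochemical feature is this double-bond geometry.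

A card of this reaction's class is counted over 45 reactions that we have computed ourselves, each with a path that joins its two ends; each is, as drawn, an electrocyclic ring opening of a cyclobutenone to a vinylketene; all of them are computed here along the path that forms the new stereogenic double bond in the (Z) form, start from a cyclobutenone with a group at position 4, and have an aryl or hetaryl group as their varied group; the same holds of this reaction, which is not one of them. At ωB97M-V/def2-TZVP//B3LYP-D3(BJ)/def2-SVP in the gas phase, all energies are electronic; a barrier counts from the minimum at the reactant end of the path. The card's barriers have a median of 26.0 kcal/mol, which is the card's estimate for this reaction; eight of ten lie between 21.7 kcal/mol and 32.7 kcal/mol. Tried on its own members, each left out in turn, the median of the others misses the calculated barrier by 3.2 kcal/mol on the mean; 42% of these estimates lie within two kcal/mol. This reaction's barrier from the calculation itself is 25.4 kcal/mol. This barrier lies inside the span in which eight of ten of the card's barriers lie. The estimate came out 0.6 kcal/mol too high, a miss smaller than the card's mean error of 3.2 kcal/mol. At the saddle point, for C5-C3 the card's middle eight tenths run from 2.09 Å to 2.17 Å; the median of all, 2.13 Å, is the estimate; the calculated length, 2.08 Å, lies 0.05 Å from it. As judged by how far its bonds have changed, the saddle point is central.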